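Look at the step on the board with me: `c1c(c(cc(c1)Cl)C(=O)c1cccnc1)OC[CH:4]=[CH2:2].C1C([C:3]#[N+:1][O-:5])CCCC1>>[N:1]1[O:5][C@@H:4]([CH2:2][C:3]=1C1CCCCC1)COc1c(cc(Cl)cc1)C(=O)c1cccnc1`. To the forecaster this alkene looked essentially unactivated. It reasoned that the allyl ether oxygen would exert only a mild inductive pull on the reacting carbons. It also reasoned that the aryl ketone and the pyridine ring were too remote to matter electronically. The forecaster was shown the drawings, the bonds that change, the method and what was asked, but no number.

Before going on, read the drawing yourself. C2 is the terminal carbon of the alkene, and C4 is its inner carbon, the one bearing the arm to the ether oxygen. C3 is the nitrile oxide carbon that carries the cyclohexyl ring, and O5 is the oxygen at the other end of that unit. C2-C3 forms and C4-O5 forms. The product holds a five-membered ring with nitrogen and oxygen in it.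

What would the forecaster make of those two new bonds? It expected both to form in one step, though unevenly. The forecaster reasoned that C3 would attack the terminal carbon C2, and that this contact would be the shorter one. The forecaster argued that O5 had to reach the substituted carbon C4, so that contact should stay longer. It expected an early transition state in a strongly exothermic step. Both distances should then remain well above bonding values.

And the barrier? The forecaster reasoned that the main cost would lie in bending the linear dipole and distorting the alkene. The alkyl group on the dipole should have little effect on it. The forecaster expected dispersion contact between the cyclohexyl ring, the aromatic rings and the dipole to offset part of that cost. From this balance the forecaster inferred a single figure for the barrier.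

Now we open the calculation. In kind, the step is a cycloaddition of a nitrile oxide to a terminal alkene. The source of both energies and geometries is a neural network potential, OrbMol v2. The potential approximates ωB97M-V with def2-TZVPD. A small network taught on related steps at the potential's target DFT level corrected geometries and energies alike. For all that comes next, the zero is the separated molecules, in gas-phase electronic energy.

How high is the climb? The calculation arrives at a barrier of 6.9 kcal/mol. The blind guess of 11.0 kcal/mol for the barrier ended up 4.1 kcal/mol too high. The path started from a single starting conformer.

And what of the overall energy of the step? Between its two sides stands a reaction energy that comes to -52.8 kcal/mol between the separated, relaxed molecules of the two sides.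

What does the saddle point look like? GFN2-xTB gave both the charges and the Wiberg bond orders. The two new bonds appear there as C2-C3 with a bond order of 0.28 in the transition state and C4-O5 with a bond order of 0.21. In the reacting frame of the two molecules, the same structure has C2-C4 with a bond order of 1.68, C3-N1 with a bond order of 2.11 and N1-O5 with a bond order of 1.35.

Now look at the finished ring, which has C2-C3 of length 1.50 Å at the product end and C4-O5 measuring 1.44 Å at the path's product end.

Keep those lengths in mind, and turn to the distances at the transition state. The optimised structure shows C2-C3 measuring 2.14 Å in the transition state. The guess of 2.25 Å for C2-C3 came out 0.11 Å too long. On the oxygen side, you find C4-O5 measuring 2.25 Å at the saddle. The forecast of 2.40 Å for C4-O5 was 0.15 Å too long.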